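`O[CH2:2][CH3:9].CC=[C:7]=[NH:6]`

Ethanol and a ketenimine: the groups on the reacting atoms. In ethanol the hydroxyl group sits on C2, which also bears H2 and one other hydrogen, and next to it C9 is the methyl carbon, bearing H9 and two other hydrogens. In the ketenimine C7 is the middle carbon and bears no hydrogen. It is double-bonded to N6, which bears one hydrogen, and on its other side to a carbon bearing a methyl group and a hydrogen. The reaction as drawn: `O[CH2:2][CH3:9].CC=[C:7]=[NH:6]>>O[CH:2]=[CH2:9].C/C=[CH:7]/[NH2:6]`. Sorted by what happens to the bonds, this step stands with steps that start from two molecules, from a public data set, recomputed alike, in which likewise a carbon-hydrogen bond forms, a hydrogen-nitrogen bond forms, two carbon-hydrogen bonds break, a carbon-carbon single bond becomes a double bond and a carbon-nitrogen double bond becomes a single bond. The class takes in which changing bonds share an atom and leaves out all else in a structure; in size the members go up to 9 non-hydrogen atoms. Two hydrogens change partners here. H2 passes from C2 to C7: C2-H2 breaks and C7-H2 forms. H9 passes from C9 to N6: C9-H9 breaks and N6-H9 forms. In the same step C2-C9 rises to a double bond and C7-N6 drops to a single bond. At the saddle point the reacting atoms form a ring of six atoms: C2, H2, C7, N6, H9 and C9. New in the products: the enol has a carbon-carbon double bond, with one hydrogen left on C2 beside the hydroxyl group and two on C9; the enamine has the former H2 on C7 and two hydrogens on N6. Gas phase, electronic energies, barriers from the separated molecules; the geometries come from B3LYP-D3(BJ)/def2-SVP. -5.1 kcal/mol: by so much this step's barrier moves from B3LYP/def2-SVP, 44.8 kcal/mol, to B3LYP-D3(BJ)/def2-SVP, 39.7 kcal/mol. The class's own record, 54 steps computed alike: a median move of -5.8 kcal/mol, eight of ten from -6.6 kcal/mol to -4.8 kcal/mol: this step lies inside that span. Take the barrier at B3LYP/def2-SVP of a next step computed alike and add the median of its class; the barrier at B3LYP-D3(BJ)/def2-SVP should lie within 1.0 kcal/mol of that: in the class itself that held for eight of ten or more of the steps. If nothing is added, this step's barrier at B3LYP/def2-SVP is 5.1 kcal/mol off the one at B3LYP-D3(BJ)/def2-SVP; once the median is added the distance is 0.7 kcal/mol (the sum: 39.0 kcal/mol): within the allowance. This step is one of the 54 steps counted.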